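Which bonds have to be made and broken in `c1ccc2c(CN(C(=O)c3c([c:6]c(O)c(C(OC)=O)c3)OC[CH:9]=[CH2:8])C2)c1>>[c:6]12c(c(C(OC)=O)cc(c1OC[C@H:9]2[CH2:8])C(=O)N1Cc2ccccc2C1)O`? One bond forms, C9-C6, and no bond breaks. C8-C9 becomes a single bond. As drawn, the step is a closure of a five-membered ring by an aryl radical onto an allyl group.

Now look at what sits on the reacting atoms. C6 is the ring carbon with the open valence, and you find it between the carbon bearing the hydroxyl group and the carbon bearing the ether oxygen. That oxygen carries a methylene group, and this methylene is bonded to C9, so C9 and C6 belong to one molecule and the new bond closes a ring. C9 carries one hydrogen, and C8 is the terminal methylene of the double bond. Further round the ring you see the methyl ester, next to the hydroxyl carbon, and the amide, next to the ether carbon. In the product, C9 is a stereocentre and C8 is a methylene carbon with the unpaired electron.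

So what do you ask? How far apart are C9 and C6 in the transition structure, and what does C8-C9 look like there? The computation returns a C9-C6 separation of 2.35 Å at the saddle point, beside C8-C9 of length 1.34 Å at the saddle point. For comparison, take C8-C9 measuring 1.32 Å at the reactant end and C8-C9 measuring 1.49 Å in the path's last minimum. Your new bond appears as C9-C6 measuring 1.52 Å at the end of the path.

How large is the barrier, then? Before the energies, note that gas-phase free energy (Grimme's treatment of low modes, 298 K, 1 atm) is meant, measured from the minimum on the reactant side. Both energies and geometries stem from a neural network potential named OrbMol v2. For this closure you get a barrier that comes to 2.3 kcal/mol. And where does the step end? Its balance is a reaction energy of -34.8 kcal/mol from the first minimum to the last. The path began from one starting conformer. The potential approximates ωB97M-V with def2-TZVPD.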